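`Fc1c(F)c(F)c([C:4]#[N+:8][S-:7])c(F)c1F.C[C:1]#[C:3]CO>>C[c:1]1[s:7][n:8][c:4](-c2c(F)c(F)c(F)c(F)c2F)[c:3]1CO`

`Fc1ccccc1[C:4]#[N+:8][S-:7].C[C:1]#[C:3]CO>>C[c:1]1[s:7][n:8][c:4](-c2ccccc2F)[c:3]1CO`

Taken from left to right as drawn, each of the two reactions is a 1,3-dipolar cycloaddition of a nitrile sulfide to an alkyne.

One group is swapped, and it sits on C4: the pentafluorophenyl member has a pentafluorophenyl group there, the 2-fluorophenyl member a 2-fluorophenyl group. Left-hand side of each reaction: two molecules. One is the nitrile sulfide, a chain of C4, N8 and S7, with the swapped group on C4, a formal plus on N8 and a formal minus on S7. The other is the alkyne, the same molecule in both members, with a methyl group on C1 and a hydroxymethyl group on C3.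

Right-hand side of each: one molecule, an isothiazole, with a five-membered ring. Round that ring run S7, N8, C4, C3 and C1, then back to S7. Two new bonds are on this side: C4-C3 and S7-C1. C4-N8 is a triple bond on the left-hand side and a ring bond on the right-hand side, and so is C3-C1. The formal charges are gone.

Note for later: the swapped group is bonded directly to C4 on both sides, and C4 is an atom whose bonds change. Its fluorine atoms stand further off, on the aryl ring: five in the pentafluorophenyl member, and one in the 2-fluorophenyl member, on the ring carbon next to the one bonded to C4.

The reaction energies compared come from the single level B3LYP-D3(BJ)/def2-SVP, for the gas phase; either member's reaction energy is a difference between the separate, relaxed molecules of the two sides: right-hand side less left-hand side; which member has the lower, that is the more negative, reaction energy is said only for differences above 1.0 kcal/mol; structures are not part of the comparison: reactants and products are those of B3LYP-D3(BJ)/def2-SVP, and so are the harmonic frequencies; in the free energies the temperature is 298.15 K and each molecule is an ideal gas at 1 atm; two molecules end as one in both reactions: translation and rotation are given up for vibration, a loss of entropy that the free energy counts and the electronic energy does not.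

In electronic energy the reaction energy of the pentafluorophenyl member is -81.7 kcal/mol and that of the 2-fluorophenyl member -80.4 kcal/mol; the pentafluorophenyl member's reaction energy is the lower of the two, by 1.3 kcal/mol.

The reaction energies in free energy are -62.5 kcal/mol (the pentafluorophenyl member) and -60.2 kcal/mol (the 2-fluorophenyl member): a difference of 2.3 kcal/mol, and the pentafluorophenyl member lies lower.

Run the 2-fluorophenyl member's reaction forwards and the pentafluorophenyl member's backwards, on paper: the energy of that exchange is the 2-fluorophenyl member's reaction energy less the pentafluorophenyl member's.

The pentafluorophenyl member's reaction energy shifts by +19.2 kcal/mol between electronic energy and free energy; the 2-fluorophenyl member's shifts by +20.2 kcal/mol: the difference goes from +1.3 kcal/mol to +2.3 kcal/mol, a change of 1.0 kcal/mol.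

In this class, where 434 pairs of 325 reactions are counted, by size, reaction energies shift by 17.2 kcal/mol in the median and differences change by 0.4 kcal/mol; eight in ten differences change by no more than 0.9 kcal/mol; 229 pairs can be ranked in electronic energy, and in free energy the ranking is unchanged in 205, reversed in none and lost, as too close, in 24; the pairs counted for the class include this pair.

On a further pair from this class, take the difference in free energy to be its value in electronic energy: within 0.9 kcal/mol of that value eight times out of ten; the lower member stays the lower in 205 of 229 pairs that can be ranked; one reaction energy alone shifts by 17.2 kcal/mol in the median, at least double the 0.4 kcal/mol of a difference; agreement between the two settings is counted; the accuracy of the harmonic treatment is a separate matter.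

In this pair the difference changes by 1.0 kcal/mol, outside the rule's 0.9 kcal/mol; in electronic energy as in free energy, the lower reaction energy belongs to the pentafluorophenyl member.

How often such an estimate holds was counted on some computed cases of the class; for further cases it may hold less often.

With the geometries unchanged, a better level, ωB97M-V/def2-TZVP, gives electronic reaction energies of -89.9 kcal/mol for the pentafluorophenyl member and -87.2 kcal/mol for the 2-fluorophenyl member.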